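The drawn reaction, `C/[C:1]([CH-:2][N+:3]#[C:8]c1cc(F)cc(F)c1)=[N:9]\C1CC1>>C[c:1]1[cH:2][n:3][c:8](-c2cc(F)cc(F)c2)[n:9]1C1CC1`, carries a methyl group on C1, a cyclopropyl group on N9 and a difluorophenyl ring on C8, with both fluorine atoms meta to that attachment. The step drawn here, read from left to right, is a ring closure of a C-imidoyl nitrile ylide to an imidazole. The reactant is an open chain that runs N9, C1, C2, N3, C8. N9 is joined to C1 by a double bond and bears a lone pair as well as its cyclopropyl group. C1 is joined to C2 by a single bond. C2 bears one hydrogen and a formal negative charge. N3 bears a formal positive charge and is joined to C2 by a single bond and to C8 by a triple bond. C8 has two neighbours, N3 and its aryl ring. The two ends of the chain, N9 and C8, are the atoms that meet. C8-N9 forms, and the new bond closes a five-membered ring of C1, C2, N3, C8 and N9. C1-N9 drops to a single bond, C2-C1 rises to a double bond, and C8-N3 drops to a double bond. In the product, `C[c:1]1[cH:2][n:3][c:8](-c2cc(F)cc(F)c2)[n:9]1C1CC1`, N9 bears C1, C8 and the cyclopropyl group, C8 bears N3, N9 and the aryl ring, and the formal charges on C2 and N3 are gone. Both barriers are electronic energies in the gas phase, counted from the reactant at its lowest located minimum, on geometries from B3LYP-D3(BJ)/def2-SVP. At B3LYP-D3(BJ)/def2-SVP this step's barrier is 2.1 kcal/mol, at ωB97M-V/def2-TZVP 1.8 kcal/mol: a move by -0.3 kcal/mol. In its class the 77 steps computed alike have a median move of -0.5 kcal/mol; eight of ten are found in the span from -1.1 kcal/mol to +1.0 kcal/mol: this step lies inside that span. Little comes from the class's median move, -0.5 kcal/mol, so look to the allowance; take what B3LYP-D3(BJ)/def2-SVP gives for the barrier of a next step computed alike, add the class's median, and the result estimates the ωB97M-V/def2-TZVP barrier within an allowance of 1.5 kcal/mol: the sum lay that near in eight of ten or more of the steps counted. This step's own barriers, 2.1 kcal/mol at B3LYP-D3(BJ)/def2-SVP and 1.8 kcal/mol at ωB97M-V/def2-TZVP, differ by 0.3 kcal/mol; once the median is added the distance is 0.2 kcal/mol (the sum: 1.6 kcal/mol): within the allowance. None of the 77 steps counted is this step.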